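`[H]/N=[CH:6]\[N:9](N)/[CH:5]=[N:8]/[H]`

Question: when C6 moves from N9 to N8 in `[H]/N=[CH:6]\[N:9](N)/[CH:5]=[N:8]/[H]>>[H]/N=[CH:6]\[NH:8]/[CH:5]=[N:9]/N`, which bonds change, where on the path does the transition state lie, and how high is the barrier?

Start at the reactant end of the path, with `[H]/N=[CH:6]\[N:9](N)/[CH:5]=[N:8]/[H]`. N9 carries an amino group and is bonded to both C5 and C6. C5 is joined to N8 by a double bond, and N8 bears a hydrogen. C6 bears a hydrogen of its own and is joined by a double bond to a further nitrogen, which has no label and also bears a hydrogen. Now take the other side, `[H]/N=[CH:6]\[NH:8]/[CH:5]=[N:9]/N`. C6 and its doubly bonded nitrogen have gone over to N8, which keeps its hydrogen. N9 keeps the amino group and is now joined to C5 by a double bond.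

Reading the two drawings against each other gives four changes. The new bond C6-N8 forms. The bond N9-C6 breaks. N9-C5 rises to a double bond. C5-N8 drops to a single bond. So one bond forms and one breaks, while the other two change their order. C5, C6, N8 and N9 are the reacting atoms, and in the transition state they form a ring of four atoms.

The drawings leave the position of the transition state and the height of the barrier open. Energies and bond orders enter here: what follows is electronic energy at B3LYP-D3(BJ)/def2-SVP in the gas phase wherever nothing else is named, with each barrier counted from the minimum at the reactant end of the path, and bond orders are Wiberg bond orders in the IAO basis.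

Where on the path does the transition state lie? The transition state lies at 45% of the stretch of the path in which the bonds change, and judged by how far the bond changes have come, the transition state is central.

What do C6-N8 and N9-C6 show at that point? At 45% of the stretch of the path in which the bonds change the electronic energy at B3LYP-D3(BJ)/def2-SVP in the gas phase is 51.4 kcal/mol above the minimum at the reactant end of the path, with C6-N8 at 1.80 Å (bond order 0.54), N9-C6 at 1.81 Å (0.52).

How high is the barrier of the step? The calculation gives a 51.4 kcal/mol barrier in electronic energy above the minimum at the reactant end of the path at B3LYP-D3(BJ)/def2-SVP in the gas phase. Beside it stands a 51.0 kcal/mol barrier in electronic energy above the minimum at the reactant end of the path at ωB97M-V/def2-TZVP//B3LYP-D3(BJ)/def2-SVP in the gas phase. The path runs in one stage.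

C6-N8 and N9-C6 are the two bonds to read again on the far side of the saddle point. At 75% of the stretch of the path in which the bonds change the electronic energy at B3LYP-D3(BJ)/def2-SVP in the gas phase is 27.6 kcal/mol above the minimum at the reactant end of the path, with C6-N8 at 1.46 Å (bond order 0.98), N9-C6 at 2.20 Å (0.09).

The point at 75% of that stretch is not the path's end: its energy stands 27.5 kcal/mol above the minimum at the product end of the path. The step has a reaction energy in electronic energy between the minima at the two ends of the path at B3LYP-D3(BJ)/def2-SVP in the gas phase that comes to 0.1 kcal/mol.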